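As drawn, the reactant `C[C:6]12N[C:2]1(O)[N:1]=[CH:5]2` is a bicycle in which a three-membered ring and a four-membered ring share one bond. That bond joins C2 and C6. C2 carries a hydroxy group and is bonded to two nitrogen atoms: the ring nitrogen that bears a hydrogen, and N1. C6 carries a methyl group and is bonded to the same hydrogen-bearing nitrogen and to C5, which is drawn with a double bond to N1. In the product `C[c:6]1[nH][c:2](O)[n:1][cH:5]1` the atoms C2, N1, C5, C6 and the hydrogen-bearing nitrogen make up one five-membered ring, with the hydroxy and methyl groups still in place. The only bond that has to go is the shared one: C2-C6 breaks. No bond forms.

What would one make of this without any number? The forecaster reasoned that cutting the shared bond would open both small rings at once and leave a conjugated five-membered ring. It reasoned that the step should therefore release a great deal of energy. The forecaster thought that the hydroxy group and the nitrogen on C2 could steady whatever character develops there as the bond stretches, and that the methyl group on C6 could do the same on its side. The forecaster judged that an opening of this type should nonetheless carry a real cost, and it expected that the driving force would bring this cost below that of an ordinary ring opening. Because the step should be so strongly driven, the forecaster expected a transition state close to the reactant. It expected the remainder of the motion to be relaxation of the freed ring, so that the path would run in a single continuous stage.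

Two conventions are needed for the computed path. For the energies, what follows is electronic energy at B3LYP-D3(BJ)/def2-SVP in the gas phase wherever nothing else is named, with each barrier counted from the minimum at the reactant end of the path. For the bonds, by bond order is meant the Wiberg bond order in the IAO basis, by charge the IAO charge.

The quantity to watch in the molecule is the shared bond, and near the reactant end of the path at 3% of the stretch of the path in which the bonds change the electronic energy at B3LYP-D3(BJ)/def2-SVP in the gas phase is 4.5 kcal/mol above the minimum at the reactant end of the path, with C2-C6 at 1.50 Å (bond order 0.86). The next thing to locate is the top of the profile, and the transition state lies at 55% of the stretch of the path in which the bonds change. On its position, the blind forecast that the transition state would be early does not hold: judged by how far the bond changes have come, the transition state is central. The calculation finds a 12.8 kcal/mol barrier in electronic energy above the minimum at the reactant end of the path at B3LYP-D3(BJ)/def2-SVP in the gas phase, and a single-point energy on the same geometries yields a 14.7 kcal/mol barrier in electronic energy above the minimum at the reactant end of the path at ωB97M-V/def2-TZVP//B3LYP-D3(BJ)/def2-SVP in the gas phase. Regarding the height, the blind forecast of 23.0 kcal/mol for the barrier in electronic energy above the minimum at the reactant end of the path at B3LYP-D3(BJ)/def2-SVP in the gas phase was 10.2 kcal/mol too high.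

Beyond the saddle point the same bond remains the thing to look at, and at 77% of the stretch of the path in which the bonds change the electronic energy at B3LYP-D3(BJ)/def2-SVP in the gas phase is 9.9 kcal/mol above the minimum at the reactant end of the path, with C2-C6 at 1.82 Å (bond order 0.29). The blind forecast that the path would run in one stage holds: the path runs in one stage.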